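`C=[CH:3][CH2:8][CH:5]=O`

The ring of atoms in which the bonds change has four members at the saddle point, C3, H3, C5 and C8, and it belongs to this step: `C=[CH:3][CH2:8][CH:5]=O>>C=[C:3]=[CH2:8].O=[CH2:5]`.

This step is classed by the bonds that change in it: a carbon-hydrogen bond forms, a carbon-carbon bond breaks, a carbon-hydrogen bond breaks and a carbon-carbon single bond becomes a double bond; the other members are steps that start from one molecule, taken from two public data sets and computed anew, that share this pattern. For the class it counts which bonds change and which of them share an atom, nothing else in the molecule; no member has more than 10 non-hydrogen atoms.

What is the starting molecule? It is a chain of four carbons with an aldehyde group at one end and a vinyl group at the other. C5 is the aldehyde carbon: it carries a doubly bonded oxygen and one hydrogen, and it is joined to C8. C8 is a methylene carbon between C5 and C3. C3 is the inner carbon of the vinyl group: it carries H3, has a single bond to C8 and has a double bond to the terminal methylene carbon.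

Which bonds change, and between which atoms? C3-H3 breaks and C5-H3 forms, so H3 changes its partner from C3 to C5. C8-C5 breaks, which separates the chain into a piece of one carbon and a piece of three. C8-C3 rises to a double bond.

What is new in the products? One is allene, where C3 stands between two double bonds and bears no hydrogen. The other is formaldehyde, where C5 bears two hydrogens, the former H3 among them.

The two barriers told here count from the minimum at the reactant end of the path; in this class one molecule passes through the saddle point; all at B3LYP-D3(BJ)/def2-SVP in the gas phase, the geometries and harmonic frequencies too. The zero-point energy is the vibrational energy left at absolute zero; the saddle point's share less the starting point's is added to the electronic barrier. For this step the calculation gives 87.6 kcal/mol in electronic energy and 83.4 kcal/mol with zero-point energy: its correction is -4.2 kcal/mol. 270 steps counted for the class: a median correction of -3.7 kcal/mol, four in five between -5.7 kcal/mol and -2.9 kcal/mol; this step's correction lies inside that range. An estimate for a further step of the class: its electronic barrier with 3.7 kcal/mol taken off, give or take 2.0 kcal/mol; at least four counted steps in five bear that out. Here: 83.9 kcal/mol with the median correction, 83.4 kcal/mol by the calculation: 0.5 kcal/mol apart, inside the margin.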